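The methyl member: `C[C:2](C)=[N+:5]=[N-:6].C/[CH:1]=[CH:8]/C>>C[C:2]1(C)[N:5]=[N:6][C@H:8](C)[C@H:1]1C`. The hydroxymethyl member: `C[C:2](C)=[N+:5]=[N-:6].C/[CH:1]=[CH:8]/CO>>C[C:2]1(C)[N:5]=[N:6][C@@H:8](CO)[C@@H:1]1C`. The pair shown is made of two reactions of a single class: from left to right as drawn, a 1,3-dipolar cycloaddition of a diazo compound to an alkene each time.

One change between the two: the methyl group on C8 of the methyl member is a hydroxymethyl group in the hydroxymethyl member. Left-hand side, both members: two separate molecules. One is the diazo compound, with C2 carrying two methyl groups and joined to N5, and N6 at the end of the chain. The other is the alkene, with its double bond C1-C8; C1 carries a methyl group, C8 the group that varies. Right-hand side, both members: one molecule, a five-membered ring running C2, N5, N6, C8, C1. New on the right: C2-C1 and N6-C8, two bonds the left-hand side lacks. Gone: the double bonds at C1-C8 and C2-N5; each drops to a single bond. Now the varied group. On the left it sits on C8, an alkene carbon; on the right it sits on C8 as a ring carbon bonded to N6 and C1. Either way it is directly on an atom whose bonds change. In the hydroxymethyl member the oxygen is one atom removed from C8.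

Structures are not part of the comparison: reactants and products are those of B3LYP-D3(BJ)/def2-SVP, and so are the harmonic frequencies; only the kind of energy changes; level and medium stay B3LYP-D3(BJ)/def2-SVP and the gas phase; for both members the reaction energy is taken between the separate, relaxed molecules of the two sides, right-hand side less left-hand side; lower means further towards the negative; at 1.0 kcal/mol or less apart, two reaction energies are too close to call; zero-point correction means adding, for each molecule, the energy that its harmonic vibrations keep at absolute zero.

In electronic energy the methyl member shows a reaction energy of -35.2 kcal/mol, the hydroxymethyl member one of -37.7 kcal/mol; the difference comes to 2.5 kcal/mol, and the lower value belongs to the hydroxymethyl member.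

For the reaction energy in the zero-point-corrected energy the calculation returns -30.1 kcal/mol for the methyl member and -32.6 kcal/mol for the hydroxymethyl member: a difference of 2.5 kcal/mol, and the hydroxymethyl member lies lower.

The hydroxymethyl member's reaction energy less the methyl member's equals the energy of an exchange on paper, in which the hydroxymethyl member's reaction runs forwards and the methyl member's backwards.

On going from electronic energy to the zero-point-corrected energy the reaction energy of the methyl member shifts by +5.1 kcal/mol, the one of the hydroxymethyl member by +5.1 kcal/mol: the difference stays at -2.5 kcal/mol, the same to the tenth.

Within the class (132 counted pairs from 150 reactions), signs aside, the median is 5.4 kcal/mol for a reaction energy's shift and 0.2 kcal/mol for a difference's change, and 0.4 kcal/mol bounds the change in eight pairs out of ten; for the 92 pairs that can be ranked in electronic energy, the ranking in the zero-point-corrected energy is the same in 87, reversed in none and too close to call in 5; this pair is part of that count.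

In the case of one more pair from this class, the difference in electronic energy serves as the estimate in the zero-point-corrected energy, to within 0.4 kcal/mol eight times out of ten; of the 92 ranked pairs the ranking survives in 87; single reaction energies are shifted at least twice as much, 5.4 kcal/mol against 0.2 kcal/mol in the median; agreement between the two settings is counted; the accuracy of the harmonic treatment is a separate matter.

The rule holds exactly here: the difference is the same to the tenth at both settings; the hydroxymethyl member stays the lower member, in electronic energy and in the zero-point-corrected energy.

How often such an estimate holds was counted on some computed cases of the class; for further cases it may hold less often.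

The electronic reaction energies are better taken from ωB97M-V/def2-TZVP, which on the same geometries gives -42.9 kcal/mol for the methyl member and -45.1 kcal/mol for the hydroxymethyl member.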